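What does the saddle point of this step look like, and how high does it stand above the complex of the two partners?

The step as drawn is `C[N-:8][N+:1]#[C:3]C(F)(F)F.CC(C)(CC#N)[CH:4]=[O:2]>>CC(C)(CC#N)[C@H:4]1[N:8](C)[N:1]=[C:3](C(F)(F)F)[O:2]1`.

The step drawn here, read from left to right, is a 1,3-dipolar cycloaddition of a nitrile imine to a carbonyl group.

Partner A is `C[N-:8][N+:1]#[C:3]C(F)(F)F`, which bears N1, C3 and N8, and partner B is `CC(C)([CH:4]=[O:2])CC#N`, which bears O2 and C4.

In partner A, N1 stands between N8 and C3. N8 carries a methyl group and is drawn negative, N1 is drawn positive, and C3 bears the trifluoromethyl group. In partner B, C4 is the carbonyl carbon; it carries one hydrogen and a quaternary carbon with two methyl groups and a methylene bearing the cyano group. Two bonds form, C3-O2 and N8-C4, and the product holds a five-membered ring. C3-N1 drops to a double bond, and O2-C4 drops to a single bond.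

How long are the two forming bonds at the saddle point? The optimised structure has 2.05 Å for C3-O2 and 2.15 Å for N8-C4 at the transition state. For comparison, the path ends with a C3-O2 distance of 1.36 Å at the product end of the path and an N8-C4 distance of 1.47 Å.

How far has each bond come? Here by bond order is meant the Wiberg bond order in the IAO basis, by charge the IAO charge, at B3LYP-D3(BJ)/def2-SVP. The two new contacts show a bond order of 0.26 for C3-O2 at the transition state and a bond order of 0.31 for N8-C4. In these terms, C3-O2 has covered 25% of the way to its product bond order, and N8-C4 has covered 31% of the way to its product bond order. The bonds of the partners stand at a bond order of 1.95 for C3-N1, a bond order of 1.59 for O2-C4 and a bond order of 1.52 for N8-N1. The transition state is early, and the path runs in one stage.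

Which partner gives electrons? In the calculation, partner A has given up 0.12 e of charge at the transition state, and partner B has taken up 0.12 e of charge at the transition state.

How high is the climb? What follows is enthalpy at ωB97M-V/def2-TZVP on geometries from B3LYP-D3(BJ)/def2-SVP in the gas phase, with each barrier counted from the complex of the two partners, wherever nothing else is named. The calculation gives an 11.6 kcal/mol barrier above the complex of the two partners, in enthalpy at ωB97M-V/def2-TZVP//B3LYP-D3(BJ)/def2-SVP in the gas phase.

What does it cost to bend each partner into shape? Computed separately, the electronic distortion energy of partner A at B3LYP-D3(BJ)/def2-SVP in the gas phase, 16.7 kcal/mol, is larger than that of partner B, 7.8 kcal/mol. Set against that cost stands an electronic interaction energy of -24.2 kcal/mol between the two distorted partners at the transition state at B3LYP-D3(BJ)/def2-SVP in the gas phase.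

Where does the step end? The path closes with a reaction energy of -49.9 kcal/mol between the minima at the two ends of the path, in enthalpy at ωB97M-V/def2-TZVP//B3LYP-D3(BJ)/def2-SVP in the gas phase.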